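`COCc1ccc(/[N:8]=[C:4](\C)[N:3]=[N+:1]=[N-:9])cc1`

We start with what hangs on the atoms. N8 carries a benzene ring, and across that ring stands a methoxymethyl group. C4, the carbon between N8 and N3, carries a methyl group. N3 opens a chain of three nitrogens, N3, N1 and N9, with a formal plus charge on N1 and a formal minus charge on N9. Here is the step as we draw it: `COCc1ccc(/[N:8]=[C:4](\C)[N:3]=[N+:1]=[N-:9])cc1>>COCc1ccc(-[n:8]2[c:4](C)[n:3][n:1][n:9]2)cc1`.

The step drawn here, read from left to right, is an azide-tetrazole ring closure.

The product on the right holds a five-membered ring of one carbon and four nitrogens. The methyl group stays on C4 and the benzene ring stays on N8. N8-N9 forms and closes the ring, and it is the one new bond. C4-N3, N8-C4, N3-N1 and N1-N9 remain in place and change their order.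

The saddle point and the minima on both sides were optimised at B3LYP-D3(BJ)/def2-SVP, and every other level is a single point on those geometries. What do we want to know? How high is the barrier to this closure at each level? How far does that number differ from level to level? And what is the energy of the reaction at each of them?

Before any energy goes on the board: unless something else is named, an energy here is an electronic energy at B3LYP-D3(BJ)/def2-SVP in the gas phase, and a barrier is counted from the minimum at the reactant end of the path. For the closure of N8-N9, the calculation finds a 14.0 kcal/mol barrier in electronic energy above the minimum at the reactant end of the path at B3LYP-D3(BJ)/def2-SVP in the gas phase.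

Two further levels keep the basis set of the geometry's level, each with a functional of its own. The first of these gives the closure a 14.6 kcal/mol barrier in electronic energy above the minimum at the reactant end of the path at PBE0-D3(BJ)/def2-SVP//B3LYP-D3(BJ)/def2-SVP in the gas phase. The second assigns it a 15.6 kcal/mol barrier in electronic energy above the minimum at the reactant end of the path at ωB97X-D/def2-SVP//B3LYP-D3(BJ)/def2-SVP in the gas phase. Two levels remain, with one functional and two basis sets. With the first basis set, the step has a 16.5 kcal/mol barrier in electronic energy above the minimum at the reactant end of the path at M06-2X/6-311+G(d,p)//B3LYP-D3(BJ)/def2-SVP in the gas phase. With the second, it has a 17.7 kcal/mol barrier in electronic energy above the minimum at the reactant end of the path at M06-2X/def2-TZVP//B3LYP-D3(BJ)/def2-SVP in the gas phase.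

Now the two ends of the path, open chain and closed ring. The geometry's own level assigns the ring closure a reaction energy of -12.1 kcal/mol in electronic energy between the minima at the two ends of the path at B3LYP-D3(BJ)/def2-SVP in the gas phase. In the same order of levels, the next entry is a reaction energy of -16.7 kcal/mol in electronic energy between the minima at the two ends of the path at PBE0-D3(BJ)/def2-SVP//B3LYP-D3(BJ)/def2-SVP in the gas phase. After it comes a reaction energy of -17.5 kcal/mol in electronic energy between the minima at the two ends of the path at ωB97X-D/def2-SVP//B3LYP-D3(BJ)/def2-SVP in the gas phase. Then we write down a reaction energy of -16.5 kcal/mol in electronic energy between the minima at the two ends of the path at M06-2X/6-311+G(d,p)//B3LYP-D3(BJ)/def2-SVP in the gas phase. The row closes with a reaction energy of -15.5 kcal/mol in electronic energy between the minima at the two ends of the path at M06-2X/def2-TZVP//B3LYP-D3(BJ)/def2-SVP in the gas phase.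

Back to the barrier, and now we set each level against the geometry's own. In electronic energy in the gas phase, the change from B3LYP-D3(BJ)/def2-SVP to PBE0-D3(BJ)/def2-SVP//B3LYP-D3(BJ)/def2-SVP moves the barrier, counted from the minimum at the reactant end of the path, by 0.6 kcal/mol, which counts as about the same. Next, in electronic energy in the gas phase, the change from B3LYP-D3(BJ)/def2-SVP to ωB97X-D/def2-SVP//B3LYP-D3(BJ)/def2-SVP raises the barrier, counted from the minimum at the reactant end of the path, by 1.6 kcal/mol. Then, in electronic energy in the gas phase, the change from B3LYP-D3(BJ)/def2-SVP to M06-2X/6-311+G(d,p)//B3LYP-D3(BJ)/def2-SVP raises the barrier, counted from the minimum at the reactant end of the path, by 2.5 kcal/mol. Last on the board, in electronic energy in the gas phase, the change from B3LYP-D3(BJ)/def2-SVP to M06-2X/def2-TZVP//B3LYP-D3(BJ)/def2-SVP raises the barrier, counted from the minimum at the reactant end of the path, by 3.7 kcal/mol.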